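`C=C[C:5]#[N+:1][O-:8].CC(C)(C)[C:7]#[CH:4]>>C=C[c:5]1[n:1][o:8][cH:4][c:7]1C(C)(C)C`

`C=C[C:5]#[N+:1][O-:8].COB(OC)[C:7]#[CH:4]>>C=C[c:5]1[n:1][o:8][cH:4][c:7]1B(OC)OC`

As drawn, from left to right, either reaction is a 1,3-dipolar cycloaddition of a nitrile oxide to an alkyne.

The single change between the two structures is the group on C7: the tert-butyl member carries a tert-butyl group there, a quaternary carbon with three methyl groups, and the dimethoxyboryl member carries a dimethoxyboryl group, a boron atom with two methoxy groups. C7 gains a bond in the reaction, which places the changed group directly on a reacting atom. In both members C7 is the inner carbon of a terminal alkyne, triple-bonded to C4, which bears a hydrogen. The partner in both is one nitrile oxide: C5 is triple-bonded to N1, N1 carries a formal positive charge, O8 on N1 carries a formal negative charge, and a vinyl group stands on C5. Two bonds form, C5-C7 and O8-C4. The triple bonds C5-N1 and C7-C4 become double bonds in the drawn product, and no bond breaks. The five atoms C5, N1, O8, C4 and C7 thus make up a ring, a neutral isoxazole. Each product has the vinyl group on C5, the changed group on the neighbouring C7, and a hydrogen on C4, which is bonded to O8.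

The geometries come from B3LYP-D3(BJ)/def2-SVP for both kinds of energy, the harmonic frequencies from the same level; a gap is called only where it is larger than 1.0 kcal/mol; all barriers here come from one level, B3LYP-D3(BJ)/def2-SVP, in the gas phase; a barrier means, for both members, the height above the separated molecules; for the free energies every molecule counts as an ideal gas at 1 atm and 298.15 K; at the saddle point the two molecules move as one: of two molecules' translation and rotation only one molecule's is left, and the free energy counts that loss where the electronic energy does not. The tert-butyl member's barrier stands at 15.1 kcal/mol and the dimethoxyboryl member's at 8.8 kcal/mol in electronic energy, a gap of 6.3 kcal/mol with the dimethoxyboryl member as the lower. In free energy, the tert-butyl member has a barrier of 27.5 kcal/mol and the dimethoxyboryl member one of 21.0 kcal/mol; between the two lies a gap of 6.5 kcal/mol, the dimethoxyboryl member being the lower. With the change of the kind of energy the tert-butyl member's barrier moves by +12.4 kcal/mol and the dimethoxyboryl member's by +12.2 kcal/mol; with its sign, as the dimethoxyboryl member's barrier less the tert-butyl member's, the gap reads -6.3 kcal/mol and then -6.5 kcal/mol: a move of 0.2 kcal/mol. Over 182 counted pairs, made of 139 reactions of this class, barriers move by 12.2 kcal/mol in the median, gaps by 0.6 kcal/mol, each taken without its sign; in eight of ten pairs the gap moves by 1.2 kcal/mol at most; the order that is called in electronic energy, in 99 pairs, stands in free energy in 81, is turned round in 1 and is too close to call in 17; the count takes in this pair too. Turning to a further pair of the class, the gap in electronic energy stands for the gap in free energy, give or take 1.2 kcal/mol in eight cases of ten; against a gap's 0.6 kcal/mol, a barrier's own median move is 12.2 kcal/mol: twice as much or more; these numbers are on the change of the kind of energy alone, not on how true the harmonic treatment is. With 0.2 kcal/mol, the move of this pair's gap lies within the allowance of 1.2 kcal/mol; and the order stands: the lower barrier is the dimethoxyboryl member's in electronic energy and in free energy.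

How often such an estimate holds was counted on some computed cases of the class; for further cases it may hold less often.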